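Which groups sit on or next to the reacting atoms of `C/[N+:4]([O-:3])=[CH:8]/C1CC1.FC(F)(F)[C:7]#[C:2]C(F)(F)F>>C[N:4]1[O:3][C:2](C(F)(F)F)=[C:7](C(F)(F)F)[C@@H:8]1C1CC1`?

As drawn, from left to right, this step is a 1,3-dipolar cycloaddition of a nitrone to an alkyne.

On the nitrone `C/[N+:4]([O-:3])=[CH:8]/C1CC1`, N4 bears a methyl group, and C8 bears a cyclopropyl group and one hydrogen. O3 is bonded to N4 alone. As drawn, O3 holds the formal negative charge and N4 the formal positive one, and the double bond of this partner runs between N4 and C8.

And on the other partner? In the alkyne `FC(F)(F)[C:7]#[C:2]C(F)(F)F`, C2 and C7 are joined by a triple bond, and each of them bears a trifluoromethyl group. Neither carbon carries a hydrogen. Each has three fluorine atoms on its neighbouring carbon.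

Which new bonds join the two molecules? Two bonds form, C8-C7 and O3-C2. The new bond C8-C7 joins the carbon with the cyclopropyl group to one alkyne carbon, and the new bond O3-C2 joins the oxygen of the nitrone to the other alkyne carbon. The two alkyne carbons are alike as drawn: exchanging the labels C2 and C7 gives the same constitution.

What becomes of the bonds already there? C8-N4 drops to a single bond. C7-C2 drops from a triple to a double bond, and it remains in the product between the two carbons with trifluoromethyl groups. N4-O3 is drawn as a single bond on both sides. The formal charges on N4 and O3 are gone from the drawn product.

What does the product `C[N:4]1[O:3][C:2](C(F)(F)F)=[C:7](C(F)(F)F)[C@@H:8]1C1CC1` carry? Its ring runs from N4 through O3, C2, C7 and C8 back to N4. The methyl group stays on N4, and each trifluoromethyl group stays on its alkyne carbon. C8 keeps its cyclopropyl group and its hydrogen, and it is now a stereocentre, drawn with one configuration.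

What shape do the reacting atoms take between the two ends? At the saddle point they form a ring of five atoms: N4, O3, C2, C7 and C8.

Counted from the complex of the two partners, the energies are electronic, at B3LYP-D3(BJ)/def2-SVP in the gas phase; how far a bond has come is measured by the share made of its change in Wiberg bond order from end to end of the path. 7.3 kcal/mol is the barrier, -46.8 kcal/mol the reaction energy. The saddle point in numbers: C8-C7 2.33 Å (bond order 0.25) and O3-C2 1.99 Å (bond order 0.36).

There the two forming bonds have come 28% of their way on the mean; in its class, 223 steps computed alike, the median is 31% and eight of ten lie between 28% and 33%: this step lies at the lower edge of that span, within a point of its end. Up to a reaction energy of -43.3 kcal/mol, their median, these steps make up the more downhill half, with saddle points at a median of 29%; the other half at 32%: in this class the bonds have come less far at the saddle points of the more downhill steps; this step is of the more downhill half. Its class beside two others computed alike, in the order of their median reaction energies; each gives that median and the median of how far the bonds have come at the saddle points: this step's own class, 223 steps: -43.3 kcal/mol, 31%; 342 steps of the kind a [2+2] cycloaddition of a ketene with a carbonyl compound to a beta-lactone: -30.7 kcal/mol, 34%; 90 steps of the kind a retro-Diels-Alder loss of an alkyne from a 7-oxanorbornadiene to a furan: +11.2 kcal/mol, 60%. In this step's class the bonds have come within 3 points of the class's median in eight of ten or more of the steps: so much to allow for on a next step of the class; less far the more downhill that next step is.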